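In `Fc1ccccc1[C:5]#[N+:3][O-:2]` the carbon C5 carries a fluorophenyl ring, with the fluorine on the ring position next to the point of attachment. C5 is linked through N3 to O2; N3 bears the formal positive charge and O2 the formal negative charge. In `C1CC1[C:4]#[CH:9]` the triple bond joins C4, which carries the cyclopropyl group, to C9, which carries a hydrogen. The dipole has a carbon end and an oxygen end, the alkyne a substituted end and an unsubstituted end, so the two molecules can meet in two orientations.

In one orientation, drawn as `Fc1ccccc1[C:5]#[N+:3][O-:2].C1CC1[C:4]#[CH:9]>>Fc1ccccc1-[c:5]1[n:3][o:2][c:4](C2CC2)[cH:9]1`, C5-C9 and O2-C4 form. The ring of `Fc1ccccc1-[c:5]1[cH:9][c:4](C2CC2)[o:2][n:3]1` holds the cyclopropyl group on C4, the ring carbon bonded to O2, and this path goes by the name substituted carbon at oxygen. In the other orientation, drawn as `Fc1ccccc1[C:5]#[N+:3][O-:2].C1CC1[C:4]#[CH:9]>>Fc1ccccc1-[c:5]1[n:3][o:2][cH:9][c:4]1C1CC1`, C5-C4 and O2-C9 form. The ring of `Fc1ccccc1-[c:5]1[n:3][o:2][cH:9][c:4]1C1CC1` holds the cyclopropyl group on C4, now bonded to C5, and this path goes by the name substituted carbon at carbon. Each product holds a five-membered ring of O2, N3, C5, C4 and C9.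

From these structures the forecaster reasoned that the leading orbital interaction would run from the filled orbital of the alkyne into the empty orbital of the dipole. The largest coefficient of that empty orbital was thought to sit on C5. The larger coefficient of the filled orbital was thought to sit on C9. Matching these coefficients should join C5 to C9 and O2 to C4. The forecaster argued that the aryl group on C5 and the cyclopropyl group on C4 would stand in each other's way if those two carbons bonded, and that the fluorine would add to the trouble. At the oxygen end the cyclopropyl group should have a freer approach. The forecaster expected that the substituted carbon at oxygen path would have the lower barrier.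

Here the level is ωB97M-V/def2-TZVP//B3LYP-D3(BJ)/def2-SVP in the gas phase, energies are told in electronic energy and a barrier is measured from the separated molecules, save where something else is named. The blind forecast that the substituted carbon at oxygen path would have the lower barrier does not hold: the barrier in electronic energy above the separated molecules at ωB97M-V/def2-TZVP//B3LYP-D3(BJ)/def2-SVP in the gas phase on the substituted carbon at carbon path, 15.3 kcal/mol, and that on the substituted carbon at oxygen path, 14.8 kcal/mol, are about the same.

Attention now turns to the transition states, where the reacting atoms form a ring of five atoms on both paths. By bond order is meant the Wiberg bond order in the IAO basis, by charge the IAO charge, at B3LYP-D3(BJ)/def2-SVP. The transition state is early in both paths. Among the new bonds, C5-C9 has made 22% of its change in bond order at the transition state of the substituted carbon at oxygen path, and O2-C4 has made 15% of its change in bond order. In the rival orientation, C5-C4 has made 22% of its change in bond order at the transition state of the substituted carbon at carbon path, and O2-C9 has made 19% of its change in bond order. At the transition state of the substituted carbon at carbon path, C5-C4 and O2-C9 are about equally far along. On both paths the computed order of N3-O2, of C5-N3 and of C4-C9 goes down from one end of the path to the other.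

The two paths are about the same in the charge on C5 and the charge on O2, all at the transition state. The next atoms to look at are the alkyne carbons. With C5 bonding to C4, these two atoms carry -0.06 e on C4 at the transition state of the substituted carbon at carbon path and -0.19 e on C9. With C5 bonding to C9, they carry 0.01 e on C4 at the transition state of the substituted carbon at oxygen path and -0.26 e on C9.

How far apart do the two transition states lie in energy? The barrier in electronic energy above the separated molecules at ωB97M-V/def2-TZVP//B3LYP-D3(BJ)/def2-SVP in the gas phase of the substituted carbon at oxygen path and that of the substituted carbon at carbon path lie 0.5 kcal/mol apart, which counts as about the same. The substituted carbon at oxygen path and the substituted carbon at carbon path lie too close to name a winner. For the level of the geometries, the barrier in electronic energy above the separated molecules at B3LYP-D3(BJ)/def2-SVP in the gas phase on the substituted carbon at carbon path, 11.3 kcal/mol, and that on the substituted carbon at oxygen path, 10.8 kcal/mol, are about the same. What of the two products? The reaction energy in electronic energy between the separate, relaxed molecules of the two sides at ωB97M-V/def2-TZVP//B3LYP-D3(BJ)/def2-SVP in the gas phase on the substituted carbon at oxygen path, -86.2 kcal/mol, is lower than that on the substituted carbon at carbon path, -82.9 kcal/mol.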